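Question: in `[H]/N=[C:7](/N)[CH2:6]/[C:5](N)=[CH:4]\N>>[H]/N=[C:7](/N)[CH:4](N)[C:5](N)=[CH2:6]`, is the methylene carbon that lies between the amidine group and the diamino alkene most negative at the transition state, of the three places along the path?

Answer. The reactant `[H]/N=[C:7](/N)[CH2:6]/[C:5](N)=[CH:4]\N` is an amidine joined through a methylene group to an alkene that bears two amino groups; the product `[H]/N=[C:7](/N)[CH:4](N)[C:5](N)=[CH2:6]` holds the amidine on the other end of that three-carbon unit. C7-C4 forms and C6-C7 breaks, and the reacting atoms make a ring of four atoms at the transition state.

In e, and in the order reactant end of the path, transition state, product end, the labelled atoms bear these IAO charges, at B3LYP-D3(BJ)/def2-SVP: C7 0.28, 0.35, 0.26; C6 -0.28, -0.52, -0.40; C5 0.13, 0.14, 0.13; C4 -0.17, -0.26, -0.03. C6 is the methylene carbon of the reactant, bonded there to the amidine carbon C7 and to the amino-bearing carbon C5, and it is the terminal alkene carbon of the product; of the three places it is at the transition state that C6 is most negative: by 0.24 e against the reactant end of the path, by 0.12 e against the product end. Signs left aside, there is more charge on the labelled atoms at the transition state than at the reactant end of the path or at the product end.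

Bond by bond, the Wiberg order (IAO basis, at B3LYP-D3(BJ)/def2-SVP) at the reactant end of the path, the transition state, the product end: C7-C4 0.02, 0.15, 0.93; C6-C7 0.96, 0.16, 0.02; C6-C5 0.99, 1.28, 1.80; C5-C4 1.74, 1.26, 0.98. C7, the amidine carbon, is the atom that both of these bonds share, with the methylene carbon at one side and the amino-substituted alkene carbon C4 at the other; among the bonds that form or break the one furthest along at the transition state is C6-C7, which breaks, at 85% of its change in bond order; the one least far along is C7-C4, which forms, at 15%. The synchronicity at the transition state is 0.30: it is counted only over the bonds that form or break (C7-C4 and C6-C7), not over those that only change their order, and 1 would mean that all of them have gone through the same share of their change in bond order. Reactant end of the path, transition state, product end: in that order, the sum of the Wiberg orders of the changing bonds that end at one atom: C6 (C6-C7 and C6-C5): 1.95, 1.44, 1.82, the transition state's the lowest of the three. Lowest at the transition state, by 0.10 or more against both ends, in 95, neither lowest nor highest by that much in 5, highest in 0: that is how the sum of the orders of an atom's changing bonds stands in every 100 labelled atoms, in the steps computed for this set as this one was, that have two or more such bonds and are more negative at the transition state than at either end of the path; C6 is among the 95 with the lowest sum at the transition state. For this migration of the amidine group from C6 to C4 the calculation gives a barrier of 80.8 kcal/mol in electronic energy above the minimum at the reactant end of the path at ωB97M-V/def2-TZVP//B3LYP-D3(BJ)/def2-SVP in the gas phase.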